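How far does the barrier of this step move between two kinds of calculation, and what do I allow for on a next step of its class?

Let us begin with the groups at the reacting atoms, as the reaction is drawn: `[CH3:3][OH:6].CCOC(C)(C)[CH:8]=[O:7]>>[CH2:3]=[O:6].CCOC(C)(C)[CH2:8][OH:7]`. As drawn, from left to right, this step is an uncatalysed transfer of two hydrogens from an alcohol to a carbonyl group.

On the left stands methanol, `[CH3:3][OH:6]`. Its carbon, C3, bears the hydroxyl oxygen O6 and three hydrogens, one of them named H3, and C3 carries no carbon neighbour at all. The hydroxyl hydrogen on O6 is H6.

The partner is an aldehyde, `CCOC(C)(C)[CH:8]=[O:7]`. Its carbonyl carbon, C8, has a double bond to O7 and bears one hydrogen. Next to C8 stands a carbon with four non-hydrogen neighbours: C8, two methyl groups and the oxygen of an ethoxy group. Neither molecule has a ring or a formal charge as drawn.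

Now take the changes one hydrogen at a time. H3 moves from carbon to carbon: H3-C3 breaks and H3-C8 forms. H6 moves from oxygen to oxygen: O6-H6 breaks and H6-O7 forms. Two bonds form and two break, all in the same step. Between the heavy atoms, C3-O6 rises to a double bond and C8-O7 drops to a single bond. The ethoxy group and the two methyl groups keep all their bonds.

On the right stands formaldehyde, `[CH2:3]=[O:6]`, beside the primary alcohol `CCOC(C)(C)[CH2:8][OH:7]`, where C8 now bears two hydrogens and O7 bears the former H6.

Barriers from the separated molecules, in electronic energy, in the gas phase, on geometries optimised at B3LYP-D3(BJ)/def2-SVP. This step's barrier reads 19.5 kcal/mol at B3LYP-D3(BJ)/def2-SVP and 25.4 kcal/mol at B3LYP-D3(BJ)/def2-TZVP, a move by +5.9 kcal/mol. Its class, 38 steps computed alike, has a median of +5.4 kcal/mol for that change, with eight of ten from +4.4 kcal/mol to +6.1 kcal/mol: this step lies inside that span. A next step of this class computed alike: its barrier at B3LYP-D3(BJ)/def2-SVP plus the class's median, give or take 1.0 kcal/mol, is what to expect at B3LYP-D3(BJ)/def2-TZVP: it held in eight of ten or more of these steps. On this step itself 19.5 kcal/mol with the median added gives 24.9 kcal/mol, 0.5 kcal/mol from the 25.4 kcal/mol at B3LYP-D3(BJ)/def2-TZVP: within that allowance.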